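`CO[CH2:9][C@H:8](C)[O:4][C:2](SC)=[S:5]>>CO/[CH:9]=[CH:8]/C.CS[C:2](=[O:4])[SH:5]`

`CS[C:2](=[S:5])[O:4][C@@H:8](C)[CH2:9]C(C)C>>CS[C:2]([SH:5])=[O:4].CC(C)/[CH:9]=[CH:8]/C`

As drawn, from left to right, either reaction is a Chugaev elimination.

Same in the methoxymethyl member and the isobutyl member: a secondary carbon, C8, carries a methyl group and is joined through O4 to a methyl xanthate, where C2 holds a methylthio group and a double bond to S5. The drawn bond changes are also shared. H9-S5 forms, H9-C9 breaks and C8-O4 breaks. C9-C8 rises to a double bond, O4-C2 rises to a double bond, and C2-S5 drops to a single bond. At the transition state, the reacting atoms H9, S5, C2, O4, C8 and C9 form a ring of six atoms.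

One group is changed: the remaining group on C8, which contains C9. It sits directly on C8, an atom that loses a bond, and its own carbon C9 is the atom that gives up H9. In the methoxymethyl member, C9 bears a methoxy group; in the isobutyl member, it bears an isopropyl group. The products of the methoxymethyl member include a trans enol ether, with the methoxy group on C9 and the methyl group on C8. The isobutyl member gives a trans alkene, with the isopropyl group on C9 and the methyl group on C8. The partner product is identical in both: C2 bears O4 as a double bond, the methylthio group and S5, which now holds the former H9.

Both levels are asked on one set of geometries, optimised at B3LYP-D3(BJ)/def2-SVP; for either member a barrier is the height above the reactant at its lowest located minimum; no lower barrier is named where the two lie within 1.0 kcal/mol; electronic energy and the gas phase hold for every barrier here.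

The methoxymethyl member's barrier stands at 43.4 kcal/mol and the isobutyl member's at 41.9 kcal/mol at M06-2X/def2-TZVP: the two lie 1.5 kcal/mol apart, and the isobutyl member has the lower barrier.

At ωB97M-V/def2-TZVP, the methoxymethyl member has a barrier of 41.5 kcal/mol and the isobutyl member one of 40.2 kcal/mol: the two lie 1.3 kcal/mol apart, and the isobutyl member has the lower barrier.

The barriers move by -1.9 kcal/mol for the methoxymethyl member and by -1.7 kcal/mol for the isobutyl member between M06-2X/def2-TZVP and ωB97M-V/def2-TZVP; the gap, the isobutyl member's barrier less the methoxymethyl member's, goes from -1.5 kcal/mol to -1.3 kcal/mol: a move of 0.2 kcal/mol.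

Across 74 counted pairs of 90 reactions in this class, 1.7 kcal/mol is the median size of a barrier's move and 0.3 kcal/mol that of a gap's; eight of ten gaps move by 0.5 kcal/mol or less; where the gap is called at M06-2X/def2-TZVP, in 55 pairs, the order holds at ωB97M-V/def2-TZVP in 51, turns in none and is too close to call in 4; this pair is one of those counted.

Should a further pair of this class come up, take the gap at M06-2X/def2-TZVP as the estimate of the gap at ωB97M-V/def2-TZVP, usually to within 0.5 kcal/mol; against a gap's 0.3 kcal/mol, a barrier's own median move is 1.7 kcal/mol: twice as much or more; how true either level is lies outside these numbers.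

With 0.2 kcal/mol, the move of this pair's gap lies within the 0.5 kcal/mol that eight of ten keep; the isobutyl member has the lower barrier at M06-2X/def2-TZVP and at ωB97M-V/def2-TZVP alike: the order holds.

How often such an estimate holds was counted on some computed cases of the class; for further cases it may hold less often.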